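What barrier does the step `C[S:5]Cc1ccccc1F.[CH3:2][Br:7]>>C[S@@+:5](Cc1ccccc1F)[CH3:2].[Br-:7]` have to clear, and what does its transition state look like?

The forecaster reasoned that the methyl carbon C2 would be the most open electrophilic centre possible. It pictured S5 as a soft nucleophile that should attack C2 from the back. The forecaster argued that the ring fluorine should slightly reduce the donor power of S5 through the benzylic carbon. A barrier a little above that of a simple dialkyl sulfide would then be expected. The forecaster judged sulfides to be moderate nucleophiles toward methyl halides. It assumed that a medium stabilising the developing charges would help bromide to leave. The forecaster concluded with one figure for the barrier above the encounter complex.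

For the geometry, the forecaster reasoned that two neutral partners giving separated charges should be rewarded only once the bonds had shifted considerably. C2-Br7 was expected to stretch beyond its normal length, and S5-C2 was expected to stay elongated relative to a sulfonium bond. The two partial bonds were expected to extend by comparable fractions, so the forecaster judged the transition state central.

Now to the answer itself. The step drawn here, read from left to right, is a bimolecular alkylation of a sulfide by an alkyl halide to a sulfonium salt. Partner A is `C[S:5]Cc1ccccc1F`, which bears S5, and partner B is `[CH3:2][Br:7]`, which bears C2 and Br7. Sulfur S5 carries a methyl group and a benzyl group, and the ring of that benzyl group has fluorine on the carbon next to the point of attachment. In the drawn product, sulfur has three carbon neighbours and a positive formal charge, and bromine has left as bromide. Two bonds change: S5-C2 forms and C2-Br7 breaks. Along the path the bonds change in one stage.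

The bond that breaks comes first in this account. The calculation shows C2-Br7 measuring 1.97 Å at the reactant end of the path and then C2-Br7 measuring 2.45 Å at the transition state. The forecast of 2.45 Å for C2-Br7 was exactly right, which counts as a hit.

The new bond is next. The sulfonium product has S5-C2 measuring 1.81 Å at the product end of the path, and the optimised saddle point has S5-C2 measuring 2.43 Å at the transition state. The forecast of 2.35 Å for S5-C2 was 0.08 Å too short, which counts as a hit.

How far have the two bonds come? Bond orders are Wiberg bond orders in the IAO basis and charges are IAO charges, at B3LYP-D3(BJ)/ma-def2-SVP (with p functions on hydrogen). The saddle point carries a bond order of 0.41 for S5-C2 at the transition state and a bond order of 0.50 for C2-Br7. S5-C2 has covered 41% of the way to its product bond order, and C2-Br7 has covered 50% of the way to its product bond order. On average the two forming and breaking bonds stand at 45% of their change in bond order. The blind forecast that the transition state would be central holds: this is a central transition state.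

Where does the charge go? The three reacting atoms start as S5 with a charge of 0.04 e at the reactant end of the path, C2 with a charge of -0.41 e and Br7 with a charge of -0.12 e. At the saddle point the same atoms appear as S5 with a charge of 0.29 e at the transition state, C2 with a charge of -0.32 e and Br7 with a charge of -0.60 e. Partner A has given up 0.34 e of charge at the transition state, and partner B has taken up 0.34 e of charge at the transition state.

Which pairing of frontier orbitals has the narrower gap? The gap from the HOMO of partner A to the LUMO of partner B at B3LYP-D3(BJ)/ma-def2-SVP (with p functions on hydrogen), 5.8 eV, is smaller than the gap from the HOMO of partner B to the LUMO of partner A at B3LYP-D3(BJ)/ma-def2-SVP (with p functions on hydrogen), 6.8 eV.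

Energies come next. Barriers are counted from the complex of the two partners; unless something else is named they are given in electronic energy, in a conductor-like polarizable continuum model of acetonitrile, at ωB97M-V/def2-TZVP//B3LYP-D3(BJ)/ma-def2-SVP (with p functions on hydrogen); the geometries were optimised in that medium too.

Splitting the saddle point into its two distorted partners gives a first set of energies. The 0.5 kcal/mol of electronic energy to distort partner A, the 21.2 kcal/mol of electronic energy to distort partner B and the electronic interaction energy of -10.7 kcal/mol between them add up to the barrier of 11.0 kcal/mol in electronic energy above the separated molecules at B3LYP-D3(BJ)/ma-def2-SVP (with p functions on hydrogen) in a conductor-like polarizable continuum model of acetonitrile. The electronic distortion energy of partner A at B3LYP-D3(BJ)/ma-def2-SVP (with p functions on hydrogen) in a conductor-like polarizable continuum model of acetonitrile, 0.5 kcal/mol, is smaller than that of partner B, 21.2 kcal/mol.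

The step as a whole comes with a reaction energy in electronic energy between the minima at the two ends of the path at ωB97M-V/def2-TZVP//B3LYP-D3(BJ)/ma-def2-SVP (with p functions on hydrogen) in a conductor-like polarizable continuum model of acetonitrile that comes to -8.4 kcal/mol.

That leaves the height asked for at the start. The step has to clear an 18.6 kcal/mol barrier in electronic energy above the complex of the two partners at ωB97M-V/def2-TZVP//B3LYP-D3(BJ)/ma-def2-SVP (with p functions on hydrogen) in a conductor-like polarizable continuum model of acetonitrile. The blind forecast of 24.0 kcal/mol for the barrier in electronic energy above the complex of the two partners at ωB97M-V/def2-TZVP//B3LYP-D3(BJ)/ma-def2-SVP (with p functions on hydrogen) in a conductor-like polarizable continuum model of acetonitrile was 5.4 kcal/mol too high.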